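In `N#Cc1ccc([C:6]2=[C:5](C(F)(F)F)[CH2:1][O:8][C:9](=O)[CH2:3]2)cc1>>N#Cc1ccc([C:6]([C:5](C(F)(F)F)=[CH2:1])=[CH2:3])cc1.O=[C:9]=[O:8]`, the substituents stand directly on the ring atoms that react. C6 bears a para-cyanophenyl group and C5 bears a trifluoromethyl group, and these two carbons share the one carbon-carbon double bond of the ring. Next to them lie two methylene carbons: C1 is attached to C5, and C3 is attached to C6. C1 carries the ring oxygen O8, and C3 carries the carbonyl carbon C9. O8 and C9 are bonded to each other, so the ring closes through an ester group and the reactant is a lactone. Walking round the ring gives C6, C5, C1, O8, C9, C3 and back to C6: six atoms, five of them carbon.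

The right-hand side of the equation shows what has to happen. C9 and O8 reappear, with the carbonyl oxygen, in carbon dioxide, `O=[C:9]=[O:8]`, so the ester group leaves the ring as a small molecule. Two bonds break for that: C3-C9 and C1-O8. Each of them starts at a methylene carbon directly attached to the double bond, one on either side of it. The remaining four carbons, in the order C1, C5, C6, C3, make up the open-chain diene `[CH2:3]=[C:6]([C:5](=[CH2:1])C(F)(F)F)c1ccc(C#N)cc1`. In it C3-C6 rises to a double bond, C5-C1 rises to a double bond, and C6-C5 drops to a single bond, while O8-C9 rises to a double bond in the departing carbon dioxide. C1 and C3 end as the two methylene ends of the diene. The trifluoromethyl group stays on C5 and the para-cyanophenyl group on C6, now on the two inner carbons of the chain. Formally, the change is the reverse of a cycloaddition of carbon dioxide across the diene, and all six bond changes belong to this step.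

Energies are electronic, at B3LYP-D3(BJ)/def2-SVP; the barrier is counted from the minimum at the reactant end of the path; each number in a solvent rests on single points at the gas-phase geometries and is set against the gas phase; 0.5 kcal/mol or less counts as about the same. The calculation finds a barrier of 37.8 kcal/mol in the gas phase for the loss of carbon dioxide from the ring. Acetonitrile lowers the barrier by 0.3 kcal/mol in the conductor-like model and raises it by 0.3 kcal/mol in SMD: both count as about the same as in the gas phase. Toluene lowers the barrier by 0.1 kcal/mol in the conductor-like model and raises it by 0.5 kcal/mol in SMD: both count as about the same as in the gas phase. Between the two solvents in the conductor-like model the barrier differs by 0.2 kcal/mol, which counts as about the same. By charge is meant the IAO charge. The labelled atoms are the ring atoms C1, C3, C5, C6, O8 and C9 as drawn: C3-C9 and C1-O8 break, C3-C6, C5-C1 and O8-C9 each rise to a double bond, and C6-C5 drops to a single bond. Signs aside, the labelled atoms bear 0.22 e more charge at the transition state than at the reactant end of the path. Take 100 steps computed alike whose labelled atoms bear over 0.10 e more charge, signs aside, at the transition state: acetonitrile in the conductor-like model lowers the barrier in 71 of them, leaves it about the same in 20 and raises it in 9; this step is among the 20 with about the same barrier; in SMD acetonitrile leaves this step's barrier about the same.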